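`C/[N:3]=[C:2](O)/[C:9](C)=[CH:7]\N`

I start with the bonds. C7-N3 forms, and nothing breaks outright. C9-C7 drops to a single bond. C2-C9 rises to a double bond. C2-N3 drops to a single bond. That is the whole list of changes.

Now the structures. The open chain is `C/[N:3]=[C:2](O)/[C:9](C)=[CH:7]\N`. N3 carries a methyl group and is doubly bonded to C2. C2 carries the hydroxyl group and is joined to C9. C9 carries a methyl group and is doubly bonded to C7. C7 carries the amino group. The chain runs N3, C2, C9, C7, so joining its two ends closes a ring. The product is `C[N:3]1[C:2](O)=[C:9](C)[C@@H:7]1N`. At the saddle point the reacting atoms form a ring of four atoms. I commit to that reading and move on.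

The saddle point and the minima on both sides of it were optimised at B3LYP-D3(BJ)/def2-SVP in the gas phase. The other levels are single points on those geometries.

What is open? How high is the climb from the open chain to the saddle point? How much does that number move when the level changes? I need a convention for the energies: what follows is electronic energy at B3LYP-D3(BJ)/def2-SVP in the gas phase wherever nothing else is named, with each barrier counted from the minimum at the reactant end of the path.

I take the shifts ahead of the barriers. I keep the basis set and go to the sister level: going from B3LYP-D3(BJ)/def2-SVP to B3LYP/def2-SVP//B3LYP-D3(BJ)/def2-SVP, in electronic energy in the gas phase, moves the barrier, counted from the minimum at the reactant end of the path, by 0.3 kcal/mol, which counts as about the same. Next I go to the remaining level, and going from B3LYP-D3(BJ)/def2-SVP to ωB97M-V/def2-TZVP//B3LYP-D3(BJ)/def2-SVP, in electronic energy in the gas phase, moves the barrier, counted from the minimum at the reactant end of the path, by 0.2 kcal/mol, which counts as about the same.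

Now the barriers themselves, in the same order of levels. For the geometry's own level the calculation gives a barrier of 51.6 kcal/mol in electronic energy above the minimum at the reactant end of the path at B3LYP-D3(BJ)/def2-SVP in the gas phase. For the sister level the calculation gives a barrier of 51.9 kcal/mol in electronic energy above the minimum at the reactant end of the path at B3LYP/def2-SVP//B3LYP-D3(BJ)/def2-SVP in the gas phase. For the remaining level the calculation gives a barrier of 51.8 kcal/mol in electronic energy above the minimum at the reactant end of the path at ωB97M-V/def2-TZVP//B3LYP-D3(BJ)/def2-SVP in the gas phase.

Where does the ring end up relative to the open chain? For the geometry's own level the calculation gives a 33.0 kcal/mol reaction energy in electronic energy between the minima at the two ends of the path at B3LYP-D3(BJ)/def2-SVP in the gas phase. Next comes a 32.8 kcal/mol reaction energy in electronic energy between the minima at the two ends of the path at B3LYP/def2-SVP//B3LYP-D3(BJ)/def2-SVP in the gas phase. Then the calculation gives a 28.2 kcal/mol reaction energy in electronic energy between the minima at the two ends of the path at ωB97M-V/def2-TZVP//B3LYP-D3(BJ)/def2-SVP in the gas phase.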